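How much does the barrier of this step depend on the level of theory?

Let us go slowly and start with what the drawing tells us. Take the first molecule, `C=C/[CH:8]=[N+:3](/C)[O-:7]`. C8 bears a vinyl group and one hydrogen, and it is double-bonded to N3. N3 carries a methyl group and O7, with a positive formal charge on N3 and a negative one on O7. Now the second molecule, `C[C:1](C)=[CH:6]C(F)(F)F`. Its double bond joins C1, which bears two methyl groups, to C6, which bears the trifluoromethyl group and one hydrogen.

The whole step as drawn is `C=C/[CH:8]=[N+:3](/C)[O-:7].C[C:1](C)=[CH:6]C(F)(F)F>>C=C[C@@H:8]1[N:3](C)[O:7][C@H:6](C(F)(F)F)[C:1]1(C)C`. As drawn, from left to right, this step is a 1,3-dipolar cycloaddition of a nitrone to an alkene. Reading across the arrow, C8-C1 forms and O7-C6 forms. C8-N3 drops to a single bond, and C1-C6 drops to a single bond. The product holds a ring of five atoms as drawn: C8, N3, O7, C6 and C1.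

The saddle point and the minima on both sides were optimised at B3LYP-D3(BJ)/def2-SVP. At that saddle point the reacting atoms form a ring of five atoms, and its shape is exo. Every other level here is a single point on those geometries. So what is open? How high is the barrier at each level? What reaction energy belongs to each level? And how far does each barrier stand from the one at the geometry's own level?

One convention comes before any energy: unless something else is named, an energy here is an electronic energy at B3LYP-D3(BJ)/def2-SVP in the gas phase and a barrier is counted from the separated molecules.

We begin at the geometry's own level, where the calculation finds a 14.1 kcal/mol barrier at B3LYP-D3(BJ)/def2-SVP in the gas phase, in electronic energy, above the separated molecules. Another basis set brings a 14.1 kcal/mol barrier at B3LYP-D3(BJ)/6-31G(d)//B3LYP-D3(BJ)/def2-SVP in the gas phase, in electronic energy, above the separated molecules. Yet another basis set brings a 21.9 kcal/mol barrier at B3LYP-D3(BJ)/def2-TZVP//B3LYP-D3(BJ)/def2-SVP in the gas phase, in electronic energy, above the separated molecules. Three further levels remain. The first of them has a 25.5 kcal/mol barrier at B3LYP/def2-SVP//B3LYP-D3(BJ)/def2-SVP in the gas phase, in electronic energy, above the separated molecules. Next comes a 12.8 kcal/mol barrier at PBE0-D3(BJ)/def2-SVP//B3LYP-D3(BJ)/def2-SVP in the gas phase, in electronic energy, above the separated molecules. The series closes with a 19.9 kcal/mol barrier at ωB97X-D/6-311+G(d,p)//B3LYP-D3(BJ)/def2-SVP in the gas phase, in electronic energy, above the separated molecules.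

Now the two sides of the reaction, in the same sequence of levels. The step starts from a reaction energy of -21.4 kcal/mol at B3LYP-D3(BJ)/def2-SVP in the gas phase, in electronic energy, between the separate, relaxed molecules of the two sides. Then there is a reaction energy of -22.5 kcal/mol at B3LYP-D3(BJ)/6-31G(d)//B3LYP-D3(BJ)/def2-SVP in the gas phase, in electronic energy, between the separate, relaxed molecules of the two sides. After it stands a reaction energy of -12.9 kcal/mol at B3LYP-D3(BJ)/def2-TZVP//B3LYP-D3(BJ)/def2-SVP in the gas phase, in electronic energy, between the separate, relaxed molecules of the two sides. The three remaining levels give, in turn, a reaction energy of -11.6 kcal/mol at B3LYP/def2-SVP//B3LYP-D3(BJ)/def2-SVP in the gas phase, in electronic energy, between the separate, relaxed molecules of the two sides. Beside it we have a reaction energy of -28.2 kcal/mol at PBE0-D3(BJ)/def2-SVP//B3LYP-D3(BJ)/def2-SVP in the gas phase, in electronic energy, between the separate, relaxed molecules of the two sides. The series ends with a reaction energy of -24.7 kcal/mol at ωB97X-D/6-311+G(d,p)//B3LYP-D3(BJ)/def2-SVP in the gas phase, in electronic energy, between the separate, relaxed molecules of the two sides.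

Finally, we can set each barrier against the geometry's own level, one step at a time. Begin with the basis sets: going from B3LYP-D3(BJ)/def2-SVP to B3LYP-D3(BJ)/6-31G(d)//B3LYP-D3(BJ)/def2-SVP, in electronic energy in the gas phase, moves the barrier, counted from the separated molecules, by 0.0 kcal/mol: the two values count as about the same. For the other basis set, going from B3LYP-D3(BJ)/def2-SVP to B3LYP-D3(BJ)/def2-TZVP//B3LYP-D3(BJ)/def2-SVP, in electronic energy in the gas phase, raises the barrier, counted from the separated molecules, by 7.8 kcal/mol. The dispersion term has its own value: at B3LYP-D3(BJ)/def2-SVP, in electronic energy, the D3(BJ) dispersion term lowers the barrier, counted from the separated molecules, by 11.4 kcal/mol. Then we come to the other two levels. For the first of these, going from B3LYP-D3(BJ)/def2-SVP to PBE0-D3(BJ)/def2-SVP//B3LYP-D3(BJ)/def2-SVP, in electronic energy in the gas phase, lowers the barrier, counted from the separated molecules, by 1.3 kcal/mol. And for the second, going from B3LYP-D3(BJ)/def2-SVP to ωB97X-D/6-311+G(d,p)//B3LYP-D3(BJ)/def2-SVP, in electronic energy in the gas phase, raises the barrier, counted from the separated molecules, by 5.8 kcal/mol.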